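Notes to self, one step to keep straight: `C1CC[CH:4]=[N+:7]([O-:2])C1.c1coc([C:8]#[CH:9])c1>>c1coc([C:8]2=[CH:9][O:2][N:7]3CCCC[C@H:4]32)c1`.

Start with the drawing. In the left partner, N7 sits in a six-membered ring, carries a formal plus charge and holds O2, which carries a formal minus charge. C4 is double-bonded to N7 and bears one hydrogen and a ring methylene group. In the right partner, C8 and C9 share a triple bond, with a furan ring on C8 and a hydrogen on C9.

As drawn, from left to right, this step is a 1,3-dipolar cycloaddition of a nitrone to an alkyne.

Two bonds form, C4-C8 and O2-C9. C4-N7 drops to a single bond, and C8-C9 stands as a double bond in the product. The new five-membered ring holds O2, N7, C4, C8 and C9, and the furan ring stays on C8.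

Now the energy side. How high is the climb to the saddle point, where the reacting atoms form a ring of five atoms? Does that height stay put when other methods score the same structures? What does a solvent model do to it? And where does the path end?

I need the ground rules fixed for all of this. The setting, unless another is named: electronic energy, ωB97M-V/def2-TZVP//B3LYP-D3(BJ)/def2-SVP, the gas phase, with a barrier measured from the separated molecules.

On that footing the calculation finds an 11.5 kcal/mol barrier in electronic energy above the separated molecules at ωB97M-V/def2-TZVP//B3LYP-D3(BJ)/def2-SVP in the gas phase.

Next, keep the structures and swap the method. Level after level on the same structures (the saddle point and the minima on both sides, from B3LYP-D3(BJ)/def2-SVP), the barrier in electronic energy above the separated molecules in the gas phase reads 6.4 kcal/mol at B3LYP-D3(BJ)/def2-SVP, 8.4 kcal/mol at M06-2X/6-31G(d), 5.4 kcal/mol at PBE0-D3(BJ)/def2-SVP, 8.9 kcal/mol at ωB97X-D/def2-SVP and 11.5 kcal/mol at ωB97M-V/def2-TZVP.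

Now the shifts one at a time, against the level that produced the geometries. With B3LYP-D3(BJ)/def2-SVP as the reference, M06-2X/6-31G(d)//B3LYP-D3(BJ)/def2-SVP gives a barrier, counted from the separated molecules, that is 2.0 kcal/mol higher, in electronic energy in the gas phase. Next, with B3LYP-D3(BJ)/def2-SVP as the reference, PBE0-D3(BJ)/def2-SVP//B3LYP-D3(BJ)/def2-SVP moves the barrier, counted from the separated molecules, by no more than 1.0 kcal/mol, in electronic energy in the gas phase: the two values count as about the same. Third of the set, with B3LYP-D3(BJ)/def2-SVP as the reference, ωB97X-D/def2-SVP//B3LYP-D3(BJ)/def2-SVP gives a barrier, counted from the separated molecules, that is 2.5 kcal/mol higher, in electronic energy in the gas phase.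

Solvent models come last, four of them. Going from the gas phase to a conductor-like polarizable continuum model of acetonitrile at B3LYP-D3(BJ)/def2-SVP, in electronic energy, raises the barrier, counted from the separated molecules, by 4.8 kcal/mol. Next to it, going from the gas phase to the SMD (solvation model based on density) continuum model of acetonitrile at B3LYP-D3(BJ)/def2-SVP, in electronic energy, raises the barrier, counted from the separated molecules, by 4.3 kcal/mol. For the other solvent, going from the gas phase to a conductor-like polarizable continuum model of toluene at B3LYP-D3(BJ)/def2-SVP, in electronic energy, raises the barrier, counted from the separated molecules, by 2.6 kcal/mol. Alongside that, going from the gas phase to the SMD (solvation model based on density) continuum model of toluene at B3LYP-D3(BJ)/def2-SVP, in electronic energy, raises the barrier, counted from the separated molecules, by 3.0 kcal/mol.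

Last question: where does the step lead?

The step has a reaction energy of -42.2 kcal/mol in electronic energy between the minima at the two ends of the path at B3LYP-D3(BJ)/def2-SVP in the gas phase.

The calculation gives a reaction energy of -44.1 kcal/mol in electronic energy between the minima at the two ends of the path at ωB97M-V/def2-TZVP//B3LYP-D3(BJ)/def2-SVP in the gas phase.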